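`CC[N:6]=[N+:2]=[N-:5].C/[CH:1]=[CH:9]/[N+](=O)[O-]>>CC[N:6]1[N:2]=[N:5][C@@H:1](C)[C@@H:9]1[N+](=O)[O-]`

`CC[N:6]=[N+:2]=[N-:5].C/[CH:9]=[CH:1]/C>>CC[N:6]1[N:2]=[N:5][C@@H:1](C)[C@@H:9]1C`

Each of the two reactions drawn here, read from left to right, is a 1,3-dipolar cycloaddition of an azide to an alkene.

One group changes between the two: the substituent on C9 is a nitro group in the nitro member and a methyl group in the methyl member. The rest of the drawings is shared. The azide is ethyl azide in both, a chain of three nitrogens, N6, N2 and N5, with the ethyl group on N6 and N5 at the free end. The alkene has its double bond between C1 and C9, with a methyl group on C1 in both members, and the two substituents stand trans across that bond. In both reactions two bonds form: N6-C9 and N5-C1. No bond breaks outright. N6-N2 drops to a single bond, and C9-C1 drops to a single bond. The changed group sits directly on C9, an atom that gains a bond to N6. Each product is a five-membered ring of N6, N2, N5, C1 and C9, with a double bond between N2 and N5. The ring carries the ethyl group on N6 and a methyl group on C1, and C9 bears the nitro group or the methyl group, according to the member.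

The zero of both barriers is the separated molecules; the barriers are given in electronic energy, in the gas phase; at 1.0 kcal/mol or less a gap counts as too close to call; one set of geometries, from B3LYP-D3(BJ)/def2-SVP, serves both levels.

At B3LYP-D3(BJ)/def2-SVP the calculation gives 10.6 kcal/mol for the nitro member and 14.7 kcal/mol for the methyl member, a gap of 4.1 kcal/mol with the nitro member as the lower.

The barriers at ωB97M-V/def2-TZVP are 17.4 kcal/mol for the nitro member and 20.6 kcal/mol for the methyl member; between the two lies a gap of 3.2 kcal/mol, the nitro member being the lower.

Set against B3LYP-D3(BJ)/def2-SVP, ωB97M-V/def2-TZVP moves the nitro member's barrier by +6.8 kcal/mol and the methyl member's by +5.9 kcal/mol; the gap, the methyl member's barrier less the nitro member's, goes from +4.1 kcal/mol to +3.2 kcal/mol: a move of 0.9 kcal/mol.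

With 648 pairs of 640 reactions of this class counted, by size, the median move is 6.3 kcal/mol for a barrier and 0.4 kcal/mol for a gap, and eight gaps of ten move by 0.8 kcal/mol or less; the order that is called at B3LYP-D3(BJ)/def2-SVP, in 382 pairs, stands at ωB97M-V/def2-TZVP in 328, is turned round in none and is too close to call in 54; this pair is one of those counted.

As for a further pair of this class, the gap at B3LYP-D3(BJ)/def2-SVP carries over to ωB97M-V/def2-TZVP as it is, within 0.8 kcal/mol in eight cases of ten; a barrier by itself moves by 6.3 kcal/mol in the median, at least twice as far as a gap (0.4 kcal/mol); the 0.8 kcal/mol comes from the spread of the gaps' moves and says nothing of the error of either level.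

For this pair the gap's move is 0.9 kcal/mol: beyond the 0.8 kcal/mol that covers eight cases of ten; the pair's order holds: the nitro member has the lower barrier at B3LYP-D3(BJ)/def2-SVP and at ωB97M-V/def2-TZVP.

How often such an estimate holds was counted on some computed cases of the class; for further cases it may hold less often.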